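`CC(=O)O/[CH:7]=[CH:5]/[CH:9]=[CH:4]/C.FC(F)(F)[CH:6]=[O:8]`

Six atoms, C7, C5, C9, C4, O8 and C6, form the ring of the transition state in the step `CC(=O)O/[CH:7]=[CH:5]/[CH:9]=[CH:4]/C.FC(F)(F)[CH:6]=[O:8]>>CC(=O)O[C@H:7]1[CH:5]=[CH:9][C@@H:4](C)[O:8][C@H:6]1C(F)(F)F`. The step drawn here, read from left to right, is a hetero-Diels-Alder reaction of a diene with a heterodienophile. Read from the structures, C7 carries the acetyloxy group at one end of the chain of four carbons, C4 carries the methyl group at the other end, and C6 carries the trifluoromethyl group. Two bonds form, C7-C6 and C4-O8, and these close the six-membered ring of the product. In the same step C6-O8 drops to a single bond, C7-C5 and C9-C4 drop to single bonds, and C5-C9 rises to a double bond. The transition state is endo, with the trifluoromethyl group as the reference group.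

How high is the barrier to this change? And what exactly does that word name, when one and the same saddle point can be quoted as several different numbers? Which number belongs to which kind of energy, and how far apart do they lie?

Energies are given in electronic energy at ωB97M-V/def2-TZVP//B3LYP-D3(BJ)/def2-SVP in the gas phase and a barrier is counted from the separated molecules, unless something else is named. On this convention the calculation gives a barrier that comes to 14.5 kcal/mol above the separated molecules, in electronic energy at ωB97M-V/def2-TZVP//B3LYP-D3(BJ)/def2-SVP in the gas phase. This figure belongs to the motionless nuclei of the saddle point and of the two molecules. What does the vibrational zero point do to it? The zero-point correction brings a barrier that comes to 16.4 kcal/mol above the separated molecules, in electronic energy with zero-point energy at ωB97M-V/def2-TZVP//B3LYP-D3(BJ)/def2-SVP in the gas phase.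

The enthalpy of activation is the difference in enthalpy between the transition state and the separated reactants, that is, the electronic energy with its zero-point and thermal corrections. For this step the calculation has a barrier that comes to 15.4 kcal/mol above the separated molecules, in enthalpy at ωB97M-V/def2-TZVP//B3LYP-D3(BJ)/def2-SVP in the gas phase.

Free energy is the next kind, and it comes here in four forms: two treatments of the low modes, each at two standard states. The harmonic treatment at standard pressure gives a barrier that comes to 31.0 kcal/mol above the separated molecules, in free energy (harmonic, 1 atm) at ωB97M-V/def2-TZVP//B3LYP-D3(BJ)/def2-SVP in the gas phase. With the low modes treated after Grimme, the same standard state gives a barrier that comes to 31.3 kcal/mol above the separated molecules, in free energy (low modes after Grimme, 1 atm) at ωB97M-V/def2-TZVP//B3LYP-D3(BJ)/def2-SVP in the gas phase.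

What does the move to a standard concentration do? The harmonic treatment now gives a barrier that comes to 29.1 kcal/mol above the separated molecules, in free energy (harmonic, 1 M) at ωB97M-V/def2-TZVP//B3LYP-D3(BJ)/def2-SVP in the gas phase. The treatment after Grimme now gives a barrier that comes to 29.4 kcal/mol above the separated molecules, in free energy (low modes after Grimme, 1 M) at ωB97M-V/def2-TZVP//B3LYP-D3(BJ)/def2-SVP in the gas phase.

Where does the step lead, once the ring has closed? The path has a reaction energy that comes to -29.3 kcal/mol between the minima at the two ends of the path, in electronic energy at ωB97M-V/def2-TZVP//B3LYP-D3(BJ)/def2-SVP in the gas phase. The step has a reaction energy that comes to -25.9 kcal/mol between the minima at the two ends of the path, in electronic energy at B3LYP-D3(BJ)/def2-SVP in the gas phase.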